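What would somebody think who had only the drawing `COC[CH2:4][NH:5][CH:1]=O>>[H]/[N:5]=[CH:4]\COC.O=[CH2:1]` to go on? The forecaster pictured the four reacting atoms as one small ring at the transition state. It pictured H4 being handed from C4 to C1 as a hydride-like particle while N5-C1 gave out. That is a reading of the forecaster's; what has to be known next is what the drawn structures themselves say.

The reactant `COC[CH2:4][NH:5][CH:1]=O` holds a formyl group on N5, and N5 is bonded to C4, which bears H4. On the product side stand `[H]/[N:5]=[CH:4]\COC` and `O=[CH2:1]`. Between the two pictures C1-H4 forms, C4-H4 breaks and N5-C1 breaks. The bond C4-N5, drawn single in the reactant, rises to a double bond in the product. The atoms C1, N5, C4 and H4 make up a ring of four.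

How costly should such a step be? The forecaster reasoned that the amide bond has a special stabilisation that would have to be given up. It argued that a hydrogen handed over within so small a ring would find poor overlap. It thought that the products would lie above the amide in energy, and it expected no relief from the ether-bearing substituent. From these reasons the forecaster concluded that the barrier would be large, and it named a figure for it.

Where should the transition state lie? The forecaster reasoned that a step so costly in energy should have a late transition state. It expected N5-C1 to be stretched beyond its usual length there. It expected H4 to stand closer to C1 than to C4, though still short of its final bonding distance. For both C1-H4 and N5-C1 it named a length.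

Before any number can be weighed, one has to know whose it is and of what kind.

The data set of Grambow, Pattanaik and Green gives the saddle point and the energies at ωB97X-D3/def2-TZVP: electronic energies in the gas phase, each side as the set optimised it, the molecules of a side together as one complex. Ours, at B3LYP-D3(BJ)/def2-SVP on the set's geometries, are the bond orders (Wiberg, IAO basis), the IAO charges and any energy named at that level. The set checked that the motion of the imaginary mode fits the bonds that change, and it reports no path followed down from the saddle point.

What do the lengths look like? In the reactant the calculation gives N5-C1 at 1.35 Å in the reactant and C4-H4 at 1.09 Å. The saddle point shows lengths of 1.26 Å for C1-H4 and 1.60 Å for C4-H4 and 1.72 Å for N5-C1 at the transition state. For the two bonds to the hydrogen: C4-H4 at the transition state, 1.60 Å, is longer than C1-H4, 1.26 Å. On the product side the calculation gives C1-H4 at 1.10 Å in the products' complex.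

Lengths alone do not say how much bonding is left, and that is a question for the bond orders. The calculation gives a bond order of 0.59 for C1-H4 at the transition state and a bond order of 0.24 for C4-H4. For the two breaking bonds: the bond order of N5-C1 at the transition state, 0.58, is larger than that of C4-H4, 0.24. The bond between C4 and N5 has a bond order of 1.33 for C4-N5 at the transition state. As shares of the whole change: C1-H4 stands at 64% of its change in bond order, C4-H4 stands at 75% of its change in bond order, and N5-C1 stands at 56% of its change in bond order. Averaged, on average the three forming and breaking bonds stand at 65% of their change in bond order.

Is the hydrogen hydride-like in charge? The calculation gives a charge of 0.14 e on H4 in the reactant and a charge of 0.05 e on H4 at the transition state. The motion at the saddle point has a single imaginary frequency of 1128i cm-1.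

Now the energies. How high is the climb? The calculation gives a 90.4 kcal/mol barrier above the reactant. Where does the product side stand? The calculation gives a 39.8 kcal/mol reaction energy. For the way back it gives a reverse barrier above the products' complex that comes to 50.6 kcal/mol.

That leaves the forecast, item by item. On the position of the transition state: the blind forecast that the transition state would be late holds: the transition state is late. On the new bond to hydrogen: the blind forecast of 1.35 Å for C1-H4 at the transition state came out 0.09 Å too long, which counts as a hit. On the amide bond: the forecast of 1.85 Å for N5-C1 came out 0.13 Å too long, which counts as a hit. On the height of the climb: the blind forecast of 65.0 kcal/mol for the barrier came out 25.4 kcal/mol too low.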